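A sceptic begins with the drawings, which can be read before any calculation is trusted. One partner is `C[C:6]1=[N+:8]([O-:7])CCC1`, a ring of five atoms with a double bond between C6 and N8. N8 carries a positive formal charge and its oxygen, O7, carries a negative one. C6 bears a methyl group, and the chain O7, N8, C6 offers two ends to a partner. The other molecule is the alkene `CO/[CH:4]=[CH:3]/C`. Its C4 bears a methoxy group, its C3 bears a methyl group, and each of these two carbons keeps one hydrogen.

What has to be known at the outset is which alkene carbon meets which end of the chain. The drawings allow two answers. In one connection, drawn as `C[C:6]1=[N+:8]([O-:7])CCC1.CO/[CH:4]=[CH:3]/C>>CO[C@@H:4]1[O:7][N:8]2CCC[C@:6]2(C)[C@H:3]1C`, C6-C3 forms and O7-C4 forms. In the other, drawn as `C[C:6]1=[N+:8]([O-:7])CCC1.CO/[CH:4]=[CH:3]/C>>CO[C@@H:4]1[C@@:6]2(C)CCC[N:8]2[O:7][C@H:3]1C`, C6-C4 forms and O7-C3 forms. On either connection the reacting atoms form a ring of five atoms, C6-N8 drops to a single bond, and C3-C4 drops to a single bond.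

The connection is one difference, but the drawings hold a second. Each connection has two shapes of transition state, exo and endo, named with the alkene's methyl group as reference. Four paths result: exo methyl-bearing carbon at carbon, endo methyl-bearing carbon at carbon, endo methyl-bearing carbon at oxygen and exo methyl-bearing carbon at oxygen. Their products, in that order, are `CO[C@@H]1ON2CCC[C@]2(C)[C@H]1C`, `CO[C@H]1ON2CCC[C@]2(C)[C@@H]1C`, `CO[C@H]1[C@H](C)ON2CCC[C@]12C` and `CO[C@H]1[C@H](C)ON2CCC[C@@]12C`. Three questions stay open: how close the new partners stand at each transition state, how far their bonds have come, and how high each barrier is.

Distances come first, and they need no energy at all. One optimised saddle point has C6-C3 at 2.17 Å and O7-C4 at 2.11 Å at the transition state of the exo methyl-bearing carbon at carbon path. Its partner of the same connection has C6-C3 at 2.15 Å and O7-C4 at 2.10 Å at the transition state of the endo methyl-bearing carbon at carbon path. The other connection shows C6-C4 at 2.15 Å and O7-C3 at 2.00 Å at the transition state of the endo methyl-bearing carbon at oxygen path. Its second shape shows C6-C4 at 2.15 Å and O7-C3 at 2.05 Å at the transition state of the exo methyl-bearing carbon at oxygen path.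

A distance alone leaves open how far a bond has come, and a measure has to be named: by bond order is meant the Wiberg bond order in the IAO basis, at B3LYP-D3(BJ)/def2-SVP. On that measure, the two forming bonds have made 39% of their change in bond order on average at the transition state of the exo methyl-bearing carbon at carbon path. Likewise, the two forming bonds have made 39% of their change in bond order on average at the transition state of the endo methyl-bearing carbon at carbon path. For the other connection, the two forming bonds have made 45% of their change in bond order on average at the transition state of the endo methyl-bearing carbon at oxygen path. And the two forming bonds have made 41% of their change in bond order on average at the transition state of the exo methyl-bearing carbon at oxygen path.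

How high, then, does each path have to go? Before any figure can mean something, its terms must be fixed: the setting, unless another is named: electronic energy, ωB97M-V/def2-TZVP//B3LYP-D3(BJ)/def2-SVP, the gas phase, with a barrier measured from the separated molecules. Set side by side, the four paths stand as follows, in rising order of the barrier in electronic energy above the separated molecules at ωB97M-V/def2-TZVP//B3LYP-D3(BJ)/def2-SVP in the gas phase: the endo methyl-bearing carbon at carbon path, 14.5 kcal/mol; the exo methyl-bearing carbon at carbon path, 17.0 kcal/mol, and the exo methyl-bearing carbon at oxygen path, 17.0 kcal/mol, about the same; the endo methyl-bearing carbon at oxygen path, 24.1 kcal/mol. Of the pair that the next comparison takes up, the endo methyl-bearing carbon at carbon path is favoured over the exo methyl-bearing carbon at oxygen path, of the paths computed. The gap in that pair needs a figure of its own: the barrier in electronic energy above the separated molecules at ωB97M-V/def2-TZVP//B3LYP-D3(BJ)/def2-SVP in the gas phase of the exo methyl-bearing carbon at oxygen path lies 2.5 kcal/mol above that of the endo methyl-bearing carbon at carbon path.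

What else sets the four transition states apart? A careful reader asks how evenly the two new bonds form on each path, and the calculation answers, in rising order of the synchronicity at the transition state: the endo methyl-bearing carbon at carbon path, 0.88, and the exo methyl-bearing carbon at carbon path, 0.90, about the same; the exo methyl-bearing carbon at oxygen path, 0.96, and the endo methyl-bearing carbon at oxygen path, 0.99, about the same. The next thing to ask is where each saddle point stands along its own path. Here the transition state of the exo methyl-bearing carbon at carbon path is early, and the transition state of the endo methyl-bearing carbon at carbon path is early. Of the remaining two, the transition state of the endo methyl-bearing carbon at oxygen path is central, and the transition state of the exo methyl-bearing carbon at oxygen path is central.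

How much do these barriers hang on the method? The geometry's own method gives an 11.4 kcal/mol barrier in electronic energy above the separated molecules at B3LYP-D3(BJ)/def2-SVP in the gas phase on the exo methyl-bearing carbon at carbon path. Beside it stands a 9.9 kcal/mol barrier in electronic energy above the separated molecules at B3LYP-D3(BJ)/def2-SVP in the gas phase on the endo methyl-bearing carbon at carbon path. Then comes an 18.5 kcal/mol barrier in electronic energy above the separated molecules at B3LYP-D3(BJ)/def2-SVP in the gas phase on the endo methyl-bearing carbon at oxygen path. The fourth is a 12.3 kcal/mol barrier in electronic energy above the separated molecules at B3LYP-D3(BJ)/def2-SVP in the gas phase on the exo methyl-bearing carbon at oxygen path.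

One quantity remains, the energy of the four products against the starting pair. Here the calculation has, in rising order of the reaction energy in electronic energy between the separate, relaxed molecules of the two sides at ωB97M-V/def2-TZVP//B3LYP-D3(BJ)/def2-SVP in the gas phase: the endo methyl-bearing carbon at carbon path, -33.6 kcal/mol, and the exo methyl-bearing carbon at carbon path, -33.0 kcal/mol, about the same; the exo methyl-bearing carbon at oxygen path, -28.4 kcal/mol; the endo methyl-bearing carbon at oxygen path, -26.9 kcal/mol.

Does the reaction energy go along with the barrier here?

Among the four paths, in every pair that differs in both, the lower barrier in electronic energy above the separated molecules at ωB97M-V/def2-TZVP//B3LYP-D3(BJ)/def2-SVP in the gas phase goes with the lower reaction energy between the separate, relaxed molecules of the two sides; in one further pair the barrier differs though the reaction energy does not.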